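The bonds to be made and broken stand in the reaction as drawn: `C[S@@+:7]([CH2-:1])[CH2:5][CH:9](c1ccoc1)c1ccoc1>>C[S:7][CH3:1].c1cc([C:9](c2ccoc2)=[CH2:5])co1`.

As drawn, from left to right, this step is an alpha',beta elimination of a free sulfonium ylide over five centres, the ylide carbon taking the beta hydrogen, giving an alkene and a sulfide.

H9-C1 is the new bond on the product side, and H9-C9 and C5-S7 are the two bonds that are gone. The reactant `[CH2-:1][S@+:7](C)[CH2:5][CH:9](c1ccoc1)c1ccoc1` is one molecule with two formal charges, positive at S7 and negative at C1, and its net charge is zero. C1 is a methylene carbon with two hydrogens of its own, bonded to S7. S7 also carries a methyl group and is drawn as a stereocentre with a defined configuration. C5, a second methylene carbon, links S7 to C9. C9 is a saturated carbon that holds H9 and two furan rings, each joined through a ring carbon that has no bond to the ring oxygen. The product side has two neutral molecules. The sulfide `C[S:7][CH3:1]` has S7 between two methyl groups, one of them made up of C1 with the former H9 as its third hydrogen, and its sulfur is drawn as no stereocentre. The alkene `[CH2:5]=[C:9](c1ccoc1)c1ccoc1` has C5 as a terminal methylene carbon and C9 as the alkene carbon that bears both furan rings. C9-C5 rises to a double bond. C5 and C9 each have four bonded neighbours in the reactant and three in the alkene.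

Throughout this class one molecule becomes two; a single level serves throughout, B3LYP-D3(BJ)/def2-SVP in the gas phase, for geometries and harmonic frequencies too; each reaction energy is the difference between the separate, relaxed molecules of the two sides: what the product side has, less what the reactant side has. The correction of this step is -1.0 kcal/mol: its reaction energy is -38.4 kcal/mol in electronic energy and -39.4 kcal/mol with zero-point energy. The correction is a change in zero-point energy, the energy that every vibration keeps even at absolute zero: one molecule ends as two, so some vibrations have turned into free motion, and the product side holds less zero-point energy. Across all classes, over 8,144 computed steps in which one molecule becomes two (none larger than 24 non-hydrogen atoms), the corrections have their median at -3.8 kcal/mol; -5.0 kcal/mol to -2.4 kcal/mol holds four in five; for any such step of a class not counted here: take 3.8 kcal/mol off its electronic reaction energy; margin 1.4 kcal/mol. Counting this class alone, 50 steps give a median correction of -1.2 kcal/mol, four in five between -1.7 kcal/mol and -1.0 kcal/mol; the step told here stands at the upper end of that range. The reaction energy with zero-point energy of a further step of this class is estimated by its electronic reaction energy less 1.2 kcal/mol, the margin being 0.5 kcal/mol, that range's farthest reach from its median; both margins are on the correction between the two kinds of energy, neither on the level's own error. On this step, by the count of molecules alone, -38.4 kcal/mol less 3.8 kcal/mol gives -42.2 kcal/mol, 2.8 kcal/mol from the computed -39.4 kcal/mol: outside the count's margin of 1.4 kcal/mol. The class's rule yields -38.4 kcal/mol less 1.2 kcal/mol, that is -39.6 kcal/mol, and leaves 0.2 kcal/mol to the computed -39.4 kcal/mol: inside the class's margin of 0.5 kcal/mol; of the two the class's rule lands nearer.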